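`C[C:9]1=[CH:3]C[CH:4]=[CH:1]1.C1COC([CH:7]=[O:8])O1`

The ring of atoms in which the bonds change has six members, C3, C9, C1, C4, C7 and O8, and the reaction as drawn shows them all: `C[C:9]1=[CH:3]C[CH:4]=[CH:1]1.C1COC([CH:7]=[O:8])O1>>C[C:9]1=[CH:1][C@H:4]2C[C@@H:3]1[O:8][C@@H:7]2C1OCCO1`

Two bonds form, C4-C7 and C3-O8. C1-C9 rises to a double bond, while C4-C1, C9-C3 and C7-O8 each drop to a single bond. The step drawn here, read from left to right, is a hetero-Diels-Alder reaction of a diene with a heterodienophile. The transition state has the exo shape.

How high is the barrier of this step, and what does that one word stand for? What becomes of the number when the kind of energy changes, and when the zero of the count moves?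

Begin with the bare energy of the saddle point. What follows is electronic energy at ωB97M-V/def2-TZVP on geometries from B3LYP-D3(BJ)/def2-SVP in the gas phase, with each barrier counted from the separated molecules, wherever nothing else is named. The calculation gives a barrier of 15.3 kcal/mol above the separated molecules, in electronic energy at ωB97M-V/def2-TZVP//B3LYP-D3(BJ)/def2-SVP in the gas phase.

What does the zero-point term do to this figure? The step now stands at a barrier of 17.5 kcal/mol above the separated molecules, in electronic energy with zero-point energy at ωB97M-V/def2-TZVP//B3LYP-D3(BJ)/def2-SVP in the gas phase.

The enthalpy of activation is the difference in enthalpy between the saddle point and the starting molecules, with the energy of vibration and thermal motion included. In these terms the step has a barrier of 16.6 kcal/mol above the separated molecules, in enthalpy at ωB97M-V/def2-TZVP//B3LYP-D3(BJ)/def2-SVP in the gas phase.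

And in free energy? Here the step has a barrier of 31.1 kcal/mol above the separated molecules, in free energy (harmonic, 1 atm) at ωB97M-V/def2-TZVP//B3LYP-D3(BJ)/def2-SVP in the gas phase. With the other standard state it stands at a barrier of 29.2 kcal/mol above the separated molecules, in free energy (harmonic, 1 M) at ωB97M-V/def2-TZVP//B3LYP-D3(BJ)/def2-SVP in the gas phase.

How do the low modes enter? Their treatment brings a barrier of 31.5 kcal/mol above the separated molecules, in free energy (low modes after Grimme, 1 atm) at ωB97M-V/def2-TZVP//B3LYP-D3(BJ)/def2-SVP in the gas phase, and at the other standard state it brings a barrier of 29.6 kcal/mol above the separated molecules, in free energy (low modes after Grimme, 1 M) at ωB97M-V/def2-TZVP//B3LYP-D3(BJ)/def2-SVP in the gas phase.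

From where is the barrier counted? Two partners can start apart, or from the complex that they form. Counted from that complex, the step has a barrier of 21.0 kcal/mol above the complex of the two partners, in electronic energy at ωB97M-V/def2-TZVP//B3LYP-D3(BJ)/def2-SVP in the gas phase. Its free-energy counterpart is a barrier of 25.3 kcal/mol above the complex of the two partners, in free energy (harmonic, 1 atm) at ωB97M-V/def2-TZVP//B3LYP-D3(BJ)/def2-SVP in the gas phase.

How far apart do the two zeros lie? Counted from the complex of the two partners the barrier in electronic energy at B3LYP-D3(BJ)/def2-SVP in the gas phase is 7.9 kcal/mol higher than counted from the separated molecules. Keep basis-set superposition in mind: with a double-zeta basis, partners that sit close use each other's basis functions, so the complex and the saddle point both come out a few kcal/mol too low relative to the separated molecules.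

Where does the step lead? The step shows a reaction energy of -8.7 kcal/mol between the minima at the two ends of the path, in electronic energy at B3LYP-D3(BJ)/def2-SVP in the gas phase. The step has a reaction energy of -11.8 kcal/mol between the minima at the two ends of the path, in electronic energy at ωB97M-V/def2-TZVP//B3LYP-D3(BJ)/def2-SVP in the gas phase.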